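`Cl[C:2]1=[CH:5]C[CH:8]=[CH:7]1.CCC(=O)/[CH:1]=[CH:9]\C`

Six reacting atoms, C1, C9, C5, C2, C7 and C8, make up the ring to keep in view in `Cl[C:2]1=[CH:5]C[CH:8]=[CH:7]1.CCC(=O)/[CH:1]=[CH:9]\C>>CCC(=O)[C@@H:1]1[C@H:8]2C[C@H:5]([C:2](Cl)=[CH:7]2)[C@@H:9]1C`. As drawn, from left to right, this step is a Diels-Alder reaction. Partner A is `Cl[C:2]1=[CH:5]C[CH:8]=[CH:7]1`, which bears C2, C5, C7 and C8, and partner B is `C/[CH:9]=[CH:1]\C(=O)CC`, which bears C1 and C9.

What has to change? Read the drawing bond by bond. C5-C9 and C8-C1 are the two new bonds. C2-C7 rises to a double bond. C5-C2 drops to a single bond, and so do C7-C8 and C9-C1. What sits on these atoms? A chlorine stands on C2, the propanoyl group on C1 and a methyl group on C9, and a methylene carbon links C5 to C8.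

The drawing shows only the two ends of the step, and a careful reader wants the structure between them. How long are the two new bonds at the saddle point? The optimised structure has C5-C9 at 2.08 Å and C8-C1 at 2.41 Å at the transition state. Lengths are one measure, and a sceptic asks for a second. By bond order is meant the Wiberg bond order in the IAO basis, by charge the IAO charge, at B3LYP-D3(BJ)/def2-SVP. The calculation has C5-C9 with a bond order of 0.45 at the transition state and C8-C1 with a bond order of 0.27. Which of the two new bonds has come further? C5-C9 is further along than C8-C1 at the transition state. In figures, C5-C9 stands at 47% of its change in bond order at the transition state, and C8-C1 stands at 28% of its change in bond order. What motion carries the system across the saddle point? The structure has a single imaginary frequency of 442i cm-1. C5-C9 makes up 70% of the stretching of the two forming bonds in the imaginary mode.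

Is there an intermediate to look for on the way? The path runs in one stage. And where does the saddle point lie between the two ends? The saddle point is early.

Only now comes the question of height. Energies are given in enthalpy at ωB97M-V/def2-TZVP//B3LYP-D3(BJ)/def2-SVP in the gas phase and a barrier is counted from the separated molecules, unless something else is named. The calculation gives a barrier of 15.5 kcal/mol at ωB97M-V/def2-TZVP//B3LYP-D3(BJ)/def2-SVP in the gas phase, in enthalpy, above the separated molecules. What does it cost to bend each partner into its shape at the saddle point? The electronic distortion energy of partner A at B3LYP-D3(BJ)/def2-SVP in the gas phase, 16.9 kcal/mol, is larger than that of partner B, 11.8 kcal/mol. Against that cost stands an electronic interaction energy of -20.4 kcal/mol between the two distorted partners at the transition state at B3LYP-D3(BJ)/def2-SVP in the gas phase. Where does the step end? The drawn product closes the account with a -25.3 kcal/mol reaction energy at ωB97M-V/def2-TZVP//B3LYP-D3(BJ)/def2-SVP in the gas phase, in enthalpy, between the separate, relaxed molecules of the two sides.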